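Notes to self: one group swapped, everything else kept. The propyl member as drawn: `CCC[C:9](=[CH2:3])[CH2:1][O:6][C:5](OC)=[CH2:4]>>CCC[C:9]([CH2:3][CH2:4][C:5](OC)=[O:6])=[CH2:1]`. The 4-pyridyl member as drawn: `CO[C:5](=[CH2:4])[O:6][CH2:1][C:9](c1ccncc1)=[CH2:3]>>CO[C:5]([CH2:4][CH2:3][C:9](c1ccncc1)=[CH2:1])=[O:6]`. In both, C5 carries a methoxy group and C9 carries the group that varies, a propyl chain in one and a 4-pyridyl ring in the other. C9 neither gains nor loses a neighbour in the drawing; it sits between C3 and C1. C4-C3 forms and O6-C1 breaks. C5-O6 rises to a double bond and C4-C5 drops to a single bond, while C9-C3 drops to a single bond and C1-C9 rises to a double bond. The varied group therefore stands on a direct neighbour of both C3 and C1.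

The forecaster reasoned that a group on C9 would act mostly through electronic effects. It expected an aryl ring to stay conjugated with the allyl unit along the whole path, and it expected that delocalization to be greatest at the transition state. It reasoned that the electron-poor pyridyl ring should also make the allyl part a better electrophile toward C4. The forecaster thought the propyl chain would offer no such conjugation. The forecaster expected the 4-pyridyl member to have the lower barrier, and it guessed a size for the gap.

The setting, unless another is named: electronic energy, ωB97M-V/def2-TZVP//B3LYP-D3(BJ)/def2-SVP, the gas phase, with a barrier measured from the reactant at its lowest located minimum. The blind forecast that the 4-pyridyl member would have the lower barrier holds: the barrier in electronic energy above the reactant at its lowest located minimum at ωB97M-V/def2-TZVP//B3LYP-D3(BJ)/def2-SVP in the gas phase for the 4-pyridyl member, 25.9 kcal/mol, is lower than that for the propyl member, 28.8 kcal/mol. On the size of that gap, the blind forecast of 1.5 kcal/mol for the gap by which the 4-pyridyl member would lie below the other, both barriers taken in electronic energy above the reactant at its lowest located minimum at ωB97M-V/def2-TZVP//B3LYP-D3(BJ)/def2-SVP in the gas phase, came out 1.4 kcal/mol too small, which counts as a hit. The barrier in electronic energy above the reactant at its lowest located minimum at ωB97M-V/def2-TZVP//B3LYP-D3(BJ)/def2-SVP in the gas phase of the propyl member lies 2.9 kcal/mol above that of the 4-pyridyl member.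

Now the transition states. Charges are IAO charges and bond orders are Wiberg bond orders in the IAO basis, at B3LYP-D3(BJ)/def2-SVP. The reacting atoms form a ring of six atoms at the transition state, boat in each member. At C3, the neighbour of C9 that takes the new bond, C4-C3 at the transition state of the propyl member, 2.57 Å, is longer than that bond at the transition state of the 4-pyridyl member, 2.43 Å. At C1, the neighbour of C9 on the breaking side, O6-C1 at the transition state of the 4-pyridyl member, 1.80 Å, is shorter than that bond at the transition state of the propyl member, 1.88 Å. Inside the propyl member, O6-C1 is further along than C4-C3 at the transition state of the propyl member. The transition state is early in both members.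

Charges next. The propyl member has C1 with a charge of -0.11 e at the transition state of the propyl member, and the 4-pyridyl member has C1 with a charge of -0.09 e at the transition state of the 4-pyridyl member. The two members are about the same in the charge on C4, the charge on O6 and the charge on C3, all at the transition state. At the end of the path, the reaction energy in electronic energy between the reactant and the product, each at its lowest located minimum at ωB97M-V/def2-TZVP//B3LYP-D3(BJ)/def2-SVP in the gas phase for the 4-pyridyl member, -37.2 kcal/mol, and that for the propyl member, -37.2 kcal/mol, are about the same.

Does the O6-C1 distance at the transition state go along with the barrier here?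

In this pair the lower barrier in electronic energy above the reactant at its lowest located minimum at ωB97M-V/def2-TZVP//B3LYP-D3(BJ)/def2-SVP in the gas phase goes with the shorter O6-C1 distance at the transition state.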